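Which groups sit on the reacting atoms of `C[C:9]#[N+:1][O-:4].COc1ccc(C[C:2]#[CH:7])cc1>>COc1ccc(C[c:2]2[c:9](C)[n:1][o:4][cH:7]2)cc1`? The left side holds two molecules. In `C[C:9]#[N+:1][O-:4]`, a methyl group sits on C9, and C9 is triply bonded to N1. N1 carries a formal positive charge, and O4, bonded to N1 and to nothing else, carries a formal negative charge. In `COc1ccc(C[C:2]#[CH:7])cc1`, C7 bears one hydrogen and C2 bears a methylene group. That methylene group links the triple bond C2-C7 to a benzene ring, which has a methoxy group para to the methylene group.

The step drawn here, read from left to right, is a 1,3-dipolar cycloaddition of a nitrile oxide to an alkyne.

Which atom is joined to which? Two bonds form. C9-C2 is the new bond between the carbon bearing the methyl group and the alkyne carbon bearing the methylene group. O4-C7 is the new bond between the oxygen and the alkyne carbon bearing the hydrogen.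

What becomes of the bonds already there? As drawn, none of them breaks. The atoms C9, N1 and O4 stay linked in a row, and C2 stays bonded to C7. Both C9-N1 and C2-C7 are triple on the left, and each stands as a double bond when the product ring is written with alternating bonds.

What is new in the product, `COc1ccc(C[c:2]2[c:9](C)[n:1][o:4][cH:7]2)cc1`? A ring of five atoms closes, an isoxazole, and it carries no formal charge. The ring runs from C2 through C9, N1, O4 and C7 back to C2. C9 now bears its methyl group as a ring substituent, C2 bears the methylene group with the methoxy-substituted benzene ring, and C7 bears its hydrogen.

B3LYP-D3(BJ)/def2-SVP for energies, geometries and harmonic frequencies alike, ideal gases at 298.15 K and 1 atm each; in this class two molecules meet at the saddle point, and barriers count from the separated molecules. The Gibbs free energy of activation is the electronic barrier plus the changes in zero-point energy and thermal enthalpy, plus the entropy term, which is minus the temperature times the change in entropy. The barrier goes from 10.5 kcal/mol in electronic energy to 23.5 kcal/mol in free energy: by +13.0 kcal/mol. The entropy term alone comes to +12.6 kcal/mol: at the saddle point two molecules move as one unit, and free motion has turned into vibration. Four in five of 118 counted reactions of the class show a correction from +11.8 kcal/mol to +15.2 kcal/mol, median +13.4 kcal/mol; here it lies inside that range. Among these reactions a correction of +13.4 kcal/mol brought the electronic barrier to the one in free energy, within a margin of 1.8 kcal/mol, in at least four cases in five. For this reaction the sum is 23.9 kcal/mol, the computed barrier 23.5 kcal/mol: a gap of 0.4 kcal/mol, inside the margin.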